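Student: How close can somebody come to this cycloaddition's transition state from the drawn structures alone?

Let us begin with what the forecaster could see and what stayed hidden. It had the two reactants, the product, the list of bonds that change, and the method to be used. It had no energy, no length and no bond order from the calculation. The reaction is `C[C:8]#[N+:7][O-:5].CO/[CH:4]=[CH:6]\C>>CO[C@@H:4]1[O:5][N:7]=[C:8](C)[C@@H:6]1C`, and partner A is `C[C:8]#[N+:7][O-:5]`, which bears O5, N7 and C8, and partner B is `C/[CH:6]=[CH:4]\OC`, which bears C4 and C6. Read off the drawing: C8-C6 forms and O5-C4 forms, so a ring of five atoms closes, made of C4, O5, N7, C8 and C6. The methoxy group stands on C4 and a methyl group on C6, and a second methyl group stands on C8.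

Now the reasoning. The forecaster reasoned that the methoxy group would polarise the double bond toward C6. It expected the carbon-carbon bond to run ahead of the carbon-oxygen bond, so that C8-C6 should be clearly the shorter of the two at the saddle point. The forecaster thought that both distances would still be long, and that the polarised alkene should pull the carbon-carbon contact in and push the carbon-oxygen contact out. For the barrier, the forecaster assumed an electronic part that should be easy to pass for a matched pair. It expected an added cost in free energy for ordering two fragments into one structure. The forecaster judged that long forming bonds and reactant-like fragments should mean an early transition state.

Then comes the calculation, starting with geometry. The optimised saddle point has the reacting atoms in a ring of five and shows a single imaginary frequency of 405i cm-1. In that structure we find C8-C6 at 2.21 Å at the transition state. On this distance, the forecast of 2.15 Å for C8-C6 came out 0.06 Å too short, which counts as a hit. The other new contact appears as O5-C4 at 2.49 Å. The forecast of 2.55 Å for O5-C4 came out 0.06 Å too long, which counts as a hit. For scale, the finished ring has C8-C6 at 1.52 Å at the product end of the path and O5-C4 at 1.43 Å.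

Next you may ask how far the bonding has come at that point. A word on terms: by bond order is meant the Wiberg bond order in the IAO basis, by charge the IAO charge, at B3LYP-D3(BJ)/def2-SVP. By that measure, C8-C6 has made 30% of its change in bond order at the transition state, and O5-C4 has made 18% of its change in bond order. Over the pair, the two forming bonds have made 24% of their change in bond order on average. As to where the saddle point lies on the path, the blind forecast that the transition state would be early holds: the transition state is early.

What remains is the height of the climb. The convention is this: energies are given in free energy (harmonic, 1 M) at ωB97M-V/def2-TZVP//B3LYP-D3(BJ)/def2-SVP in the gas phase, unless something else is named, and a barrier is counted from the complex of the two partners. The product side lies at a reaction energy in free energy (harmonic, 1 M) between the minima at the two ends of the path at ωB97M-V/def2-TZVP//B3LYP-D3(BJ)/def2-SVP in the gas phase that comes to -40.9 kcal/mol. For the step itself the computed result is a 21.2 kcal/mol barrier in free energy (harmonic, 1 M) above the complex of the two partners at ωB97M-V/def2-TZVP//B3LYP-D3(BJ)/def2-SVP in the gas phase. Set against that number, the blind forecast of 24.0 kcal/mol for the barrier in free energy (harmonic, 1 M) above the complex of the two partners at ωB97M-V/def2-TZVP//B3LYP-D3(BJ)/def2-SVP in the gas phase came out 2.8 kcal/mol too high.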